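`CC[C:6]#[N+:5][O-:4].COB(OC)[C:8]#[CH:1]>>CC[c:6]1[n:5][o:4][c:8](B(OC)OC)[cH:1]1`

`CC[C:6]#[N+:5][O-:4].C[C:8]#[CH:1]>>CC[c:6]1[n:5][o:4][c:8](C)[cH:1]1`

The two reactions drawn here belong to one class: read from left to right, each is a 1,3-dipolar cycloaddition of a nitrile oxide to an alkyne.

The single change between the two structures is the group on C8: the dimethoxyboryl member carries a boron atom with two methoxy groups there, the methyl member a methyl group. The nitrile oxide is the same molecule in each reaction: an ethyl group stands on C6, C6 is triply bonded to N5, and N5 bears O4, with a formal positive charge on N5 and a formal negative charge on O4. The partner in each member is a terminal alkyne, with C1 bearing its hydrogen and C8 bearing the varied group. Two bonds form in each reaction: C6-C1 joins the nitrile oxide carbon to the terminal alkyne carbon, and O4-C8 joins the oxygen to the substituted alkyne carbon. As drawn, no bond breaks; C6-N5 and C1-C8 remain as bonds of the new ring. The varied group stands directly on a reacting atom, C8, which acquires the new bond to O4. The products are isoxazoles, five-membered rings of C6, N5, O4, C8 and C1, which keep the ethyl group on C6, the hydrogen on C1 and the varied group on C8.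

Which barrier is the lower is said only for gaps over 1.0 kcal/mol; every barrier below is computed at B3LYP-D3(BJ)/def2-SVP in the gas phase; either member's barrier starts from the separated molecules; the geometries come from B3LYP-D3(BJ)/def2-SVP for both kinds of energy, the harmonic frequencies from the same level; for the free energies every molecule counts as an ideal gas at 1 atm and 298.15 K; two freely moving molecules have become one body at the saddle point, which trades translation and rotation for vibration, and the free energy counts this trade where the electronic energy does not.

For the dimethoxyboryl member the barrier in electronic energy is 5.9 kcal/mol, for the methyl member it is 10.7 kcal/mol, a gap of 4.8 kcal/mol with the dimethoxyboryl member as the lower.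

In free energy one finds a barrier of 18.3 kcal/mol for the dimethoxyboryl member and of 22.0 kcal/mol for the methyl member; the gap is 3.7 kcal/mol, and the lower barrier is the dimethoxyboryl member's.

The dimethoxyboryl member's barrier moves by +12.4 kcal/mol from electronic energy to free energy, the methyl member's by +11.3 kcal/mol; the gap, the methyl member's barrier less the dimethoxyboryl member's, goes from +4.8 kcal/mol to +3.7 kcal/mol: a move of 1.1 kcal/mol.

Over 182 counted pairs, made of 139 reactions of this class, the same change of the kind of energy moves a barrier by 12.2 kcal/mol in the median and a pair's gap by 0.6 kcal/mol, sizes without sign; eight of ten gaps move by 1.2 kcal/mol or less; among the 99 pairs with a called gap in electronic energy the order is the same in free energy for 81, the other way round for 1 and too close to call for 17; this pair is one of those counted.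

With a further pair of the class in view, what the gap is in electronic energy serves as the estimate in free energy, and eight of ten stay within 1.2 kcal/mol of that; the barriers themselves move at least twice as far: 12.2 kcal/mol in the median against 0.6 kcal/mol; how true the harmonic treatment is lies outside these numbers.

For this pair the gap's move is 1.1 kcal/mol: within the 1.2 kcal/mol that covers eight cases of ten; the pair's order holds: the dimethoxyboryl member has the lower barrier in electronic energy and in free energy.

How often such an estimate holds was counted on some computed cases of the class; for further cases it may hold less often.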